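Question: Follow the step `N#CCCC(CCC#N)=[S:7].C[C:2](=[O:1])[O:5][OH:9]>>N#CCCC(CCC#N)=[S:7]=[O:9].C[C:2]([OH:1])=[O:5]` along its path, locate its transition state and give the order in which its bonds change.

Answer: S7 is the sulfur of a thiocarbonyl group. It is doubly bonded to a carbon that carries two identical arms, each made of two methylene groups and a terminal cyano group. In the peracid, O9 carries H9 and is joined to O5, and O5 sits on the carbonyl carbon C2, which also bears the doubly bonded O1 and a methyl group. In the products O9 sits on S7, the former H9 sits on O1, and C2 carries O5 as its doubly bonded oxygen and O1 as its hydroxyl oxygen. The sulfine is `N#CCCC(CCC#N)=[S:7]=[O:9]` and the acid left behind is `C[C:2](=[O:5])[OH:1]`. The cyano groups and the methyl group are drawn alike on both sides. So two bonds form, S7-O9 and H9-O1, and two break, O9-H9 and O9-O5. O5-C2 rises to a double bond and C2-O1 drops to a single bond.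

The step drawn here, read from left to right, is an oxidation of a thiocarbonyl compound at sulfur to a sulfine (a thiocarbonyl oxide) by a peracid.

To follow the path, unless the sentence names something else, read every energy as electronic energy at B3LYP-D3(BJ)/def2-SVP in the gas phase and every barrier as measured from the complex of the two partners. Throughout, the bond orders are of Wiberg's kind, in the IAO basis and the charges are IAO charges.

Look at O9-O5 and S7-O9: at 25% of the stretch of the path in which the bonds change, the electronic energy at B3LYP-D3(BJ)/def2-SVP in the gas phase is 12.8 kcal/mol above the complex of the two partners, with S7-O9 at 2.31 Å (bond order 0.28), H9-O1 at 1.68 Å (0.13), O9-H9 at 1.00 Å (0.72), O9-O5 at 1.68 Å (0.68).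

Where does the transition state lie? 42% of the stretch of the path in which the bonds change lies before the transition state. The calculation gives a 14.3 kcal/mol barrier above the complex of the two partners, in electronic energy at B3LYP-D3(BJ)/def2-SVP in the gas phase. Beside it stands a 23.1 kcal/mol barrier above the complex of the two partners, in electronic energy at ωB97M-V/def2-TZVP//B3LYP-D3(BJ)/def2-SVP in the gas phase.

Is that transition state early or late? Early or late is judged here by the bond orders: on average the four forming and breaking bonds have come 27% of their way at the transition state (early under 40%, late over 60%), which makes it early; the place on the way, in per cent of the stretch, is a second measure.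

Which bonds stand further along at that point? At the transition state, O9-O5 is further along than H9-O1, and at the transition state, O9-H9 is less advanced than S7-O9.

Do the bonds change together or one after the other? Along the path H9-O1 lags behind O9-O5, and along the path O9-H9 lags behind S7-O9.

And the two bonds to H9? Along the path H9-O1 and O9-H9 change together.

Where along the stretch does each bond reach its midpoint? O9-O5 is half changed at 43% of the stretch of the path in which the bonds change, and S7-O9 is half changed at 54% of that stretch. On the side of H9, H9-O1 is half changed at 83% of that stretch, and O9-H9 is half changed at 85% of that stretch.

Now look at H9, in H9-O1 and O9-H9: at 74% of the stretch of the path in which the bonds change, the electronic energy at B3LYP-D3(BJ)/def2-SVP in the gas phase is 7.1 kcal/mol above the complex of the two partners, with S7-O9 at 1.84 Å (bond order 0.83), H9-O1 at 1.50 Å (0.27), O9-H9 at 1.10 Å (0.59), O9-O5 at 2.13 Å (0.18).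

The path goes on beyond the point at 74% of that stretch: the energy there is still 52.7 kcal/mol above the minimum at the product end of the path. The step as drawn carries a -45.6 kcal/mol reaction energy between the minima at the two ends of the path, in electronic energy at B3LYP-D3(BJ)/def2-SVP in the gas phase. Oxidised sulfur needs a larger basis than def2-SVP. On the same geometries the more reliable ωB97M-V/def2-TZVP gives this step a reaction energy of -54.5 kcal/mol.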